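I start with the drawings. The diene is `[CH2:5]=[CH:6]/[CH:8]=[CH:9]/C`, and its end carbon C9 bears a methyl group, while the other end, C5, is a plain methylene. The partner is `[CH2:1]=[CH:4]C(=O)OC`, where C4 bears the methyl ester group and C1 is a methylene end. I write the whole step as `C/[CH:9]=[CH:8]/[CH:6]=[CH2:5].COC(=O)[CH:4]=[CH2:1]>>COC(=O)[C@@H:4]1[C@H:9](C)[CH:8]=[CH:6][CH2:5][CH2:1]1`. C5-C1 forms. C9-C4 forms. C6-C8 rises to a double bond. C5-C6, C8-C9 and C1-C4 each drop to a single bond. At the saddle point the reacting atoms form a ring of six, endo, with the ester carbonyl group s-cis to the C1-C4 double bond. In the product the methyl and the ester group stand on neighbouring ring carbons.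

Now a height, before any number. The forecaster reasoned that the ester group pulls electron density from the alkene and that this should ease the climb. It thought that the methyl group should make the diene a slightly better donor. The methyl on C9 was also expected to add a small cost. For the reaction energy, the forecaster argued that trading two pi bonds for two sigma bonds should release a lot of energy, and it expected the neighbouring substituents to trim that slightly.

I need a convention: energies are given in electronic energy at ωB97M-V/def2-TZVP//B3LYP-D3(BJ)/def2-SVP in the gas phase, unless something else is named, and a barrier is counted from the separated molecules. For this saddle point the calculation finds a barrier in electronic energy above the separated molecules at ωB97M-V/def2-TZVP//B3LYP-D3(BJ)/def2-SVP in the gas phase that comes to 16.2 kcal/mol. On the height: the blind forecast of 18.0 kcal/mol for the barrier in electronic energy above the separated molecules at ωB97M-V/def2-TZVP//B3LYP-D3(BJ)/def2-SVP in the gas phase lies 1.8 kcal/mol over the calculated value and counts as a hit. The blind forecast of -40.0 kcal/mol for the reaction energy in electronic energy between the separate, relaxed molecules of the two sides at ωB97M-V/def2-TZVP//B3LYP-D3(BJ)/def2-SVP in the gas phase lies 4.9 kcal/mol over the calculated value.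

That was the bare electronic number. I walk on through the kinds of energy, one at a time. Zero-point energy comes next: going from electronic energy to electronic energy with zero-point energy at B3LYP-D3(BJ)/def2-SVP in the gas phase raises the barrier, counted from the separated molecules, by 2.1 kcal/mol. Then enthalpy. The enthalpy of activation is the heat content of the saddle point minus that of the starting molecules, meaning electronic energy plus zero-point and thermal terms. For this step, going from electronic energy to enthalpy at B3LYP-D3(BJ)/def2-SVP in the gas phase raises the barrier, counted from the separated molecules, by 1.1 kcal/mol. I commit to that and move to free energy, where the same saddle point carries a barrier in free energy (harmonic, 1 atm) above the separated molecules at ωB97M-V/def2-TZVP//B3LYP-D3(BJ)/def2-SVP in the gas phase that comes to 31.7 kcal/mol. I change the treatment of the low modes and keep the standard state, and I get a barrier in free energy (low modes after Grimme, 1 atm) above the separated molecules at ωB97M-V/def2-TZVP//B3LYP-D3(BJ)/def2-SVP in the gas phase that comes to 32.1 kcal/mol. The standard state is the remaining choice, and with it changed the computed value is a barrier in free energy (low modes after Grimme, 1 M) above the separated molecules at ωB97M-V/def2-TZVP//B3LYP-D3(BJ)/def2-SVP in the gas phase that comes to 30.2 kcal/mol.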